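The forecaster's first thought on seeing the structures went to the carbonyl carbon of the isobutyryl pyrrolidinopyridinium: `C[C@@H](NC(=O)c1ccc(C#CC2CCCC2)cn1)C(C)(C)[OH:4].CC(C)[C:5](=O)[n+:1]1ccc(N2CCCC2)cc1.CC(C)C(=O)[O-:7]>>CC(C)[C:5](=O)[O:4]C(C)(C)[C@@H](C)NC(=O)c1ccc(C#CC2CCCC2)cn1.CC(C)C(=O)[OH:7].c1c[n:1]ccc1N1CCCC1`.

The change drawn is an acyl transfer from an acyl pyridinium ion to an alcohol, with a carboxylate taking the proton.

In the drawing, O4 of the substrate bears H4, C5 is bonded to the ring nitrogen N1, and O7 carries the negative charge of the isobutyrate. O4-C5 and H4-O7 form. C5-N1 and O4-H4 break. The forecaster had the drawings, the changing bonds, the method and what was asked, but no number.

How high should the barrier be? The forecaster reasoned that in the gas phase the reactants would sit as a tightly bound ion pair with the alcohol attached. It argued that charge attraction should make this minimum deep and that nothing in the gas phase would reward separating the charges. The forecaster thought that the pyrrolidino group should make C5 less electrophilic and raise the barrier somewhat. It judged that a tertiary oxygen approaching a carbon flanked by an isopropyl group should raise it further. Against that the forecaster expected the carboxylate to activate the nucleophile strongly. It reasoned that neutralising the charges should make the step quite favourable. From these points the forecaster inferred one value for the barrier.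

How long should O4-C5 be at the transition state? The forecaster argued that the tertiary oxygen and the need to build a nearly tetrahedral carbon should leave this bond substantially formed but long. It expected a length beyond an ordinary ester single bond and short of a contact distance.

And O4-H4? The forecaster reasoned that developing oxonium character should make the hydroxyl proton much more acidic. It thought the carboxylate a good base in the gas phase and expected an advanced proton transfer. The forecaster pictured the proton near the middle with O4-H4 stretched.

What do the computed structures say? Both energies and geometries stem from OrbMol v2 (a neural network potential). The potential approximates ωB97M-V with def2-TZVPD. A small network trained on related steps at the potential's target DFT level corrected each electronic energy. The scale is gas-phase electronic energy, from the minimum on the reactant side; at the reactant end the molecules lie together as one complex.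

How high is the step? As a whole it has a -14.3 kcal/mol reaction energy between the minima at either end, where the products lie together as one complex. The calculation arrives at a barrier that comes to 12.0 kcal/mol. The blind guess of 17.0 kcal/mol for the barrier came out 5.0 kcal/mol too high. One conformer and arrangement of the partners was followed, and a lower one is not ruled out.

How long is the new bond to the acyl carbon? The ester product has O4-C5 measuring 1.36 Å at the path's end. Against that stands O4-C5 measuring 1.90 Å at the saddle point. The forecast of 1.70 Å for O4-C5 was 0.20 Å too short.

What of the bond to the ring nitrogen? The reactants have C5-N1 measuring 1.46 Å at the start of the path. Next to it comes C5-N1 measuring 1.54 Å in the transition structure. GFN2-xTB gave the Wiberg bond orders. Around C5 the calculation shows C5-N1 with a bond order of 0.80 in the transition structure and O4-C5 with a bond order of 0.39.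

Where does H4 sit? Its two bonds appear as O4-H4 with a bond order of 0.35 and H4-O7 with a bond order of 0.48. Among the products, the carboxylic acid has H4-O7 measuring 0.98 Å in the path's last minimum. The optimised saddle point shows H4-O7 of length 1.17 Å. The alcohol among the reactants has O4-H4 of length 1.00 Å at the path's reactant end. Beside it stands O4-H4 measuring 1.26 Å in the transition structure. The forecast of 1.18 Å for O4-H4 proved 0.08 Å too short. Zero-point energy is missing from the electronic energies, while a hydrogen moves in this step. The path ends with the pyridine off the carbon, and a shallow adduct in between cannot be ruled out at the reference level.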